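`[BH3-:3][NH3+:8].C/[N:4]=[CH:7]/c1ccco1>>[BH2:3][NH2:8].C[NH:4][CH2:7]c1ccco1`

`[BH3-:3][NH3+:8].C/[CH:7]=[N:4]/C>>[BH2:3][NH2:8].C[CH2:7][NH:4]C`

The two reactions drawn here belong to one class: read from left to right, each is a transfer of two hydrogens from an amine borane to an imine.

The 2-furyl member and the methyl member share one hydrogen source, the amine borane. Its boron B3 carries H3 and two other hydrogens, and its nitrogen N8 carries H8 and two other hydrogens. As drawn, B3 bears a formal minus charge and N8 a formal plus charge. The two members also share the imine core: carbon C7 is double-bonded to nitrogen N4, with a methyl group on N4 and one hydrogen on C7. The bond changes are the same in both. H8-N8 breaks and H8-N4 forms. B3-H3 breaks and H3-C7 forms. C7-N4 drops to a single bond. The one group that is changed sits directly on C7, an atom that gains a bond: a 2-furyl group in the 2-furyl member, a methyl group in the methyl member. The 2-furyl group is a five-membered ring of four carbons and one oxygen, attached through the ring carbon next to the oxygen. Each member gives the same boron-nitrogen product, with two hydrogens left on B3 and two on N8. The other product is a secondary amine, in which N4 holds the former H8, its methyl group and C7, and C7 holds the former H3.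

Gaps of 1.0 kcal/mol or less are left uncalled; the barriers are told in electronic energy, in the gas phase; either member's barrier starts from the separated molecules; no structure is optimised anew for either level: the geometries are those of B3LYP-D3(BJ)/def2-SVP.

At B3LYP-D3(BJ)/def2-SVP the calculation gives 6.7 kcal/mol for the 2-furyl member and 5.2 kcal/mol for the methyl member: the methyl member has the lower one, by 1.5 kcal/mol.

At ωB97M-V/def2-TZVP, the 2-furyl member has a barrier of 13.8 kcal/mol and the methyl member one of 12.7 kcal/mol; between the two lies a gap of 1.1 kcal/mol, the methyl member being the lower.

Going from B3LYP-D3(BJ)/def2-SVP to ωB97M-V/def2-TZVP, the barrier of the 2-furyl member moves by +7.1 kcal/mol, that of the methyl member by +7.5 kcal/mol; the gap, the methyl member's barrier less the 2-furyl member's, goes from -1.5 kcal/mol to -1.1 kcal/mol: a move of 0.4 kcal/mol.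

Among 77 counted pairs that 79 reactions of the class form, a single barrier moves by a median of 7.5 kcal/mol, the gap of a pair by a median of 0.5 kcal/mol, signs left aside; eight of ten gaps keep within 1.2 kcal/mol; counted over the 45 pairs whose gap is called at B3LYP-D3(BJ)/def2-SVP: the same order at ωB97M-V/def2-TZVP in 35, the other order in none, too close to call in 10; the count holds this pair too.

Where a further pair of the class comes in, the gap at B3LYP-D3(BJ)/def2-SVP carries over to ωB97M-V/def2-TZVP as it is, within 1.2 kcal/mol in eight cases of ten; a barrier by itself moves by 7.5 kcal/mol in the median, at least twice as far as a gap (0.5 kcal/mol); what is counted is how the change of level carries through a pair, not the error of either level.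

Here the gap moves by 0.4 kcal/mol and so lies within the 1.2 kcal/mol that eight of ten keep; the order of the two holds, with the methyl member the lower at B3LYP-D3(BJ)/def2-SVP as at ωB97M-V/def2-TZVP.

How often such an estimate holds was counted on some computed cases of the class; for further cases it may hold less often.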